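What exactly is meant by the barrier of this step, and how high is it?

Let us start from the drawing: `C/[N+:3]([CH2-:6])=[CH:5]\[C:2](C)=O.c1cc(C[C:7]#[CH:4])co1>>C[N:3]1[CH2:6][CH:4]=[C:7](Cc2ccoc2)[C@@H:5]1[C:2](C)=O`. In the left molecule, C5 carries the acetyl group, whose carbonyl carbon is C2, and C5 is double-bonded to N3. N3 also bears a methyl group and the methylene end C6, which carries the formal negative charge while N3 carries the positive one. In the partner, C4 is the terminal alkyne carbon and C7 is the inner one, joined through a methylene link to the furan ring. Two bonds form: C5-C7 and C6-C4. The product holds a five-membered ring with one nitrogen and one carbon-carbon double bond.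

As drawn, from left to right, this step is a 1,3-dipolar cycloaddition of an azomethine ylide to an alkyne.

Now take the view of a forecaster who has only this drawing. The forecaster reasoned that the alkyne carried only an alkyl link to the furan and offered no strong electron-withdrawing partner. It thought the frontier orbitals would match only weakly. It thought the ylide was weakly stabilized and so quite reactive. For the overall energy, the forecaster reasoned that two pi bonds would be traded for two new sigma bonds. It reasoned that the charge separation of the ylide would be quenched. It expected the strong alkyne pi bond to be a cost, and it thought the instability of the ylide would compensate.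

Now for the calculated side, one kind of energy at a time. Here the level is ωB97M-V/def2-TZVP//B3LYP-D3(BJ)/def2-SVP in the gas phase, energies are told in electronic energy and a barrier is measured from the separated molecules, save where something else is named. For the saddle point, the calculation finds a barrier that comes to 4.1 kcal/mol in electronic energy above the separated molecules at ωB97M-V/def2-TZVP//B3LYP-D3(BJ)/def2-SVP in the gas phase. The blind forecast of 16.0 kcal/mol for the barrier in electronic energy above the separated molecules at ωB97M-V/def2-TZVP//B3LYP-D3(BJ)/def2-SVP in the gas phase was 11.9 kcal/mol too high.

That was the bare electronic energy, so now we walk through the other kinds. Zero-point energy is the vibrational energy that a molecule keeps even at absolute zero. Keep that term, and the calculation has a barrier that comes to 5.3 kcal/mol in electronic energy with zero-point energy above the separated molecules at ωB97M-V/def2-TZVP//B3LYP-D3(BJ)/def2-SVP in the gas phase. Enthalpy comes next, with a barrier that comes to 4.8 kcal/mol in enthalpy above the separated molecules at ωB97M-V/def2-TZVP//B3LYP-D3(BJ)/def2-SVP in the gas phase. At B3LYP-D3(BJ)/def2-SVP in the gas phase, enthalpy in place of electronic energy moves the barrier, counted from the separated molecules, by 0.7 kcal/mol: the two values count as about the same. Free energy brings a barrier that comes to 19.2 kcal/mol in free energy (harmonic, 1 atm) above the separated molecules at ωB97M-V/def2-TZVP//B3LYP-D3(BJ)/def2-SVP in the gas phase. At B3LYP-D3(BJ)/def2-SVP in the gas phase, free energy (harmonic, 1 atm) in place of electronic energy raises the barrier, counted from the separated molecules, by 15.1 kcal/mol. Grimme's treatment of the low modes brings a barrier that comes to 19.5 kcal/mol in free energy (low modes after Grimme, 1 atm) above the separated molecules at ωB97M-V/def2-TZVP//B3LYP-D3(BJ)/def2-SVP in the gas phase. For the other standard state, the harmonic treatment shows a barrier that comes to 17.3 kcal/mol in free energy (harmonic, 1 M) above the separated molecules at ωB97M-V/def2-TZVP//B3LYP-D3(BJ)/def2-SVP in the gas phase. The low-mode treatment in that standard state shows a barrier that comes to 17.6 kcal/mol in free energy (low modes after Grimme, 1 M) above the separated molecules at ωB97M-V/def2-TZVP//B3LYP-D3(BJ)/def2-SVP in the gas phase.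

Every one of those numbers describes one and the same saddle point, and that is the answer to your first question. Now, where does the step lead?

The path ends with a reaction energy of -69.2 kcal/mol in electronic energy between the minima at the two ends of the path at ωB97M-V/def2-TZVP//B3LYP-D3(BJ)/def2-SVP in the gas phase. The same minima show a reaction energy of -63.7 kcal/mol in electronic energy between the minima at the two ends of the path at B3LYP-D3(BJ)/def2-SVP in the gas phase. The separated species have a reaction energy of -77.4 kcal/mol in electronic energy between the separate, relaxed molecules of the two sides at ωB97M-V/def2-TZVP//B3LYP-D3(BJ)/def2-SVP in the gas phase. The blind forecast of -55.0 kcal/mol for the reaction energy in electronic energy between the separate, relaxed molecules of the two sides at ωB97M-V/def2-TZVP//B3LYP-D3(BJ)/def2-SVP in the gas phase was 22.4 kcal/mol too high.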